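A: On seeing the structures, the forecaster thought of a methoxy group that would travel while a small ring closes. The reactant is `C[O:1][C:4](=O)C[N:7]=[C:9](C)C` and the product is `COC(C)(C)N1CC1=O`.

B: Let us read the drawing before any opinion. Which bonds must change?

A: C4-N7 forms and gives a ring of three atoms. C9-O1 forms. C4-O1 breaks. The drawn double bond C9-N7 drops to a single bond. The reacting atoms O1, C4, N7 and C9 make a ring of four atoms at the transition state.

B: And how did the forecaster get from there to a barrier?

A: The forecaster reasoned that the product would lie high above the reactant. It reasoned that the small lactam ring would be costly and that the ester and the imine double bond would both be given up. The two new single bonds were expected to repay too little of that. The forecaster argued that O1 and N7 would both have to bridge C4 and C9 at once, so it expected a very high barrier.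

B: What about the look of the saddle point?

A: The forecaster inferred that a climb of that kind should put the transition state close to the product. It expected the old bond from O1 to be largely broken and the new one to be clearly forming yet still long.

B: Then the geometry. Where do the three bonds stand?

A: The calculation gives 1.90 Å for C4-N7 and 1.61 Å for C9-O1 and 1.78 Å for C4-O1 at the transition state. For reference it gives C4-O1 at 1.35 Å at the reactant end of the path, and it gives C9-O1 at 1.42 Å at the product end of the path.

B: Lengths alone leave open how far each bond has changed. Which measure is used?

A: A word on that measure: charges are IAO charges and bond orders are Wiberg bond orders in the IAO basis, at B3LYP-D3(BJ)/def2-SVP. By that measure, C4-N7 has covered 34% of the way to its product bond order at the transition state, and C4-O1 has covered 59% of the way to its product bond order. The new bond to O1 is given too: C9-O1 has covered 69% of the way to its product bond order.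

B: And over all three?

A: The calculation finds that on average the three forming and breaking bonds stand at 54% of their change in bond order. As for the course of the path, along the path the bonds change in one stage.

B: Is the motion at the saddle point spread over these bonds?

A: The calculation gives a single imaginary frequency of 396i cm-1. In it, of the stretching of the three forming and breaking bonds in the imaginary mode, C4-N7 makes up 33%, and of the stretching of the three forming and breaking bonds in the imaginary mode, C9-O1 makes up 34%.

B: Now the energies. By what convention?

A: The convention is this: the level is ωB97M-V/def2-TZVP//B3LYP-D3(BJ)/def2-SVP in the gas phase and the energies are given in electronic energy, unless something else is named; a barrier is counted from the minimum at the reactant end of the path. The calculation gives a barrier of 69.7 kcal/mol in electronic energy above the minimum at the reactant end of the path at ωB97M-V/def2-TZVP//B3LYP-D3(BJ)/def2-SVP in the gas phase. For the whole step it gives a reaction energy of 32.6 kcal/mol in electronic energy between the minima at the two ends of the path at ωB97M-V/def2-TZVP//B3LYP-D3(BJ)/def2-SVP in the gas phase.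

B: Then the verdicts, item by item. The barrier?

A: On the barrier: the blind forecast of 58.0 kcal/mol for the barrier in electronic energy above the minimum at the reactant end of the path at ωB97M-V/def2-TZVP//B3LYP-D3(BJ)/def2-SVP in the gas phase came out 11.7 kcal/mol too low.

B: The place of the saddle point on the path?

A: On that place: the blind forecast that the transition state would be late does not hold: the saddle point is central.

B: The new bond to O1?

A: On C9-O1: the blind forecast of 1.90 Å for C9-O1 at the transition state came out 0.29 Å too long.

B: And the old one?

A: On C4-O1: the forecast of 2.05 Å for C4-O1 came out 0.27 Å too long.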